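`C[C@:8](O)([NH2:4])[C:5](N)(O)O`

C8 carries a methyl group, a hydroxyl group and the amino nitrogen N4, which bears H4. Its neighbour C5 carries an amino group and two hydroxyl groups. The reaction as drawn is `C[C@:8](O)([NH2:4])[C:5](N)(O)O>>N[CH:5](O)O.[H]/[N:4]=[C:8](\C)O`. Reading across it, C5-H4 forms, N4-H4 breaks, C5-C8 breaks, and C8-N4 rises to a double bond. The reacting atoms N4, C8, C5 and H4 form a ring of four atoms at the transition state.

What barrier should such a step have? The forecaster reasoned that H4 would have to travel a bent path between nitrogen and carbon in that ring. The forecaster argued that the hydroxyl and amino groups on C8 should share the positive charge expected there as C5-C8 stretched. The forecaster judged the barrier by weighing that bent path against that help.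

How would the bonds move? The forecaster reasoned that C5-C8 would stretch first and that the transfer of H4 would come only behind it. The forecaster thought that one stage would carry the whole change through a single transition state. That transition state should be central, with bond breaking and bond making both partly developed there.

Now to the path itself, from the reactant end. What follows is electronic energy at B3LYP-D3(BJ)/def2-SVP in the gas phase wherever nothing else is named, with each barrier counted from the minimum at the reactant end of the path. Charges are IAO charges and bond orders are Wiberg bond orders in the IAO basis. Three bonds are the ones to watch along it: C5-H4, N4-H4 and C5-C8. 1% into the stretch of the path in which the bonds change, the electronic energy at B3LYP-D3(BJ)/def2-SVP in the gas phase stands at 24.5 kcal/mol above the minimum at the reactant end of the path; C5-H4 is 2.55 Å long (bond order 0.00), N4-H4 is 1.04 Å long (0.91), C5-C8 is 1.93 Å long (0.75).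

Where does the transition state lie? The transition state comes at 62% of the stretch of the path in which the bonds change. The blind forecast that the transition state would be central holds: the three forming and breaking bonds have made 52% of their change in bond order at the transition state, on average: by that measure (under 40% early, over 60% late) it is central; where it lies on the way, in per cent of the stretch, is another measure.

How high is it? The saddle point carries a barrier in electronic energy above the minimum at the reactant end of the path at ωB97M-V/def2-TZVP//B3LYP-D3(BJ)/def2-SVP in the gas phase that comes to 98.5 kcal/mol. The path's own profile has a barrier in electronic energy above the minimum at the reactant end of the path at B3LYP-D3(BJ)/def2-SVP in the gas phase that comes to 94.3 kcal/mol. For the height, the blind forecast of 47.0 kcal/mol for the barrier in electronic energy above the minimum at the reactant end of the path at B3LYP-D3(BJ)/def2-SVP in the gas phase came out 47.3 kcal/mol too low.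

In what sequence do C5-C8, N4-H4 and C5-H4 change? C5-C8 reaches half of its change at 53% of the stretch of the path in which the bonds change; N4-H4 reaches half of its change at 57% of that stretch; C5-H4 reaches half of its change at 72% of that stretch. At the transition state, C5-C8 is further along than C5-H4. The blind forecast that C5-C8 would change before C5-H4 along the path has the numbers leaning in its favour: they put C5-C8 ahead, though not by enough on every measure for a firm call.

What form does the path take as a whole? The forecast that the path would run in one stage holds: along the path the bonds change in one stage.

The atoms to look at next are H4, N4 and C5. 74% into the stretch of the path in which the bonds change, the electronic energy at B3LYP-D3(BJ)/def2-SVP in the gas phase stands at 79.8 kcal/mol above the minimum at the reactant end of the path; C5-H4 is 1.30 Å long (bond order 0.48), N4-H4 is 1.59 Å long (0.06), C5-C8 is 2.22 Å long (0.08). At 74% of that stretch the path is not yet at its end: the energy there lies 76.5 kcal/mol above the minimum at the product end of the path. The step has a reaction energy of 3.3 kcal/mol in electronic energy between the minima at the two ends of the path at B3LYP-D3(BJ)/def2-SVP in the gas phase.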